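The methoxymethyl member: `COC[CH2:4][OH:7].C1C[C:3](=[O:5])C1>>COC[CH:4]=[O:7].C1C[CH:3]([OH:5])C1`

The difluoromethyl member: `FC(F)[CH2:4][OH:7].C1C[C:3](=[O:5])C1>>FC(F)[CH:4]=[O:7].C1C[CH:3]([OH:5])C1`

Read from left to right, both reactions drawn here are of one class: each is an uncatalysed transfer of two hydrogens from an alcohol to a carbonyl group.

What stays the same in both: one partner is cyclobutanone, a ketone in a four-membered ring, and the other is a primary alcohol. Labels to keep straight: C3 is the ketone carbon and O5 its oxygen; C4 is the alcohol carbon and O7 its oxygen; H4 sits on C4 and H7 on O7. Two bonds form in each reaction, H4-C3 and H7-O5, and two break, H4-C4 and O7-H7. C4-O7 rises to a double bond. C3-O5 drops to a single bond.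

Only one group is changed, the one on C4. In the methoxymethyl member it is a methylene carbon carrying a methoxy group, with the ether oxygen one atom further off from C4. In the difluoromethyl member it is a carbon carrying two fluorines and one hydrogen. Either group is bonded directly to C4, an atom of H4-C4, the bond that breaks.

Products: the ketone ends up as cyclobutanol in both. The alcohol ends up as an aldehyde, methoxyacetaldehyde in the methoxymethyl member and difluoroacetaldehyde in the difluoromethyl member.

The geometries come from B3LYP-D3(BJ)/def2-SVP for both kinds of energy, the harmonic frequencies from the same level; two barriers that lie 1.0 kcal/mol or less apart count as too close to call; the zero of both barriers is the separated molecules; the numbers compared are barriers at B3LYP-D3(BJ)/def2-SVP in the gas phase; the zero-point-corrected energy is the electronic energy plus the zero-point energy of the harmonic vibrations.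

In electronic energy the calculation gives 23.0 kcal/mol for the methoxymethyl member and 24.8 kcal/mol for the difluoromethyl member; the gap is 1.8 kcal/mol, and the lower barrier is the methoxymethyl member's.

In the zero-point-corrected energy the barrier is 20.5 kcal/mol for the methoxymethyl member and 22.4 kcal/mol for the difluoromethyl member; the methoxymethyl member's is the lower by 1.9 kcal/mol.

Between electronic energy and the zero-point-corrected energy the two barriers move by -2.5 kcal/mol (the methoxymethyl member) and -2.4 kcal/mol (the difluoromethyl member); taken as the difluoromethyl member's barrier less the methoxymethyl member's, the gap is +1.8 kcal/mol in electronic energy and +1.9 kcal/mol in the zero-point-corrected energy, a move of 0.1 kcal/mol.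

Across 250 counted pairs of 226 reactions in this class, the median size of a barrier's move is 2.5 kcal/mol, that of a gap's move 0.2 kcal/mol; 0.3 kcal/mol or less holds for eight of ten gaps; 136 of the pairs have a gap that is called in electronic energy: in the zero-point-corrected energy the order is kept in 118 of these, turned round in none and too close to call in 18; the count holds this pair too.

For a further pair of this class, what the gap is in electronic energy serves as the estimate in the zero-point-corrected energy, and 0.3 kcal/mol is what eight of ten keep within; a barrier by itself moves by 2.5 kcal/mol in the median, at least twice as far as a gap (0.2 kcal/mol); how true the harmonic treatment is lies outside these numbers.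

Worked on this pair: a move of 0.1 kcal/mol, within the 0.3 kcal/mol that eight of ten keep; and the order stands: the lower barrier is the methoxymethyl member's in electronic energy and in the zero-point-corrected energy.

How often such an estimate holds was counted on some computed cases of the class; for further cases it may hold less often.

With the geometries unchanged, a better level, ωB97M-V/def2-TZVP, gives electronic barriers of 31.8 kcal/mol for the methoxymethyl member and 34.6 kcal/mol for the difluoromethyl member.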